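`COC[N:4]=[N+:2]=[N-:5].C[C:6](C(=O)C(F)(F)F)=[CH2:9]>>COC[N:4]1[N:2]=[N:5][CH2:9][C@@:6]1(C)C(=O)C(F)(F)F`

`CC[N:4]=[N+:2]=[N-:5].C[C:6](C(=O)C(F)(F)F)=[CH2:9]>>CC[N:4]1[N:2]=[N:5][CH2:9][C@:6]1(C)C(=O)C(F)(F)F`

The two reactions shown share their class: either one, taken from left to right as drawn, is a 1,3-dipolar cycloaddition of an azide to an alkene.

One group separates the two drawings: the methoxymethyl member carries a methoxymethyl group on N4 of the azide, and the ethyl member carries an ethyl group there. On the left-hand side of each reaction stand two molecules. One is the organic azide, a chain of three nitrogens, N4, N2 and N5, with the group on N4. The other is the alkene partner, one and the same compound for the methoxymethyl member and the ethyl member. That partner has a double bond C6-C9, with C9 a methylene end and C6 carrying a methyl group and a trifluoroacetyl group. On the right-hand side of each reaction stands one molecule, with a ring of five atoms: N4, N2, N5, C9 and C6 in turn around the ring. For both members, two bonds form, N4-C6 and N5-C9; N4-N2 drops to a single bond, and C6-C9 drops to a single bond. The changed group sits directly on N4, an atom whose bonds change. On the left-hand side it stands at the end of the azide chain; on the right-hand side it stands on a ring nitrogen bonded to N2 and C6. In the methoxymethyl member the carbon on N4 bears a methoxy oxygen; in the ethyl member it bears a methyl group.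

The four reaction energies are electronic energies, computed at B3LYP-D3(BJ)/def2-SVP; for both members the reaction energy is taken between the separate, relaxed molecules of the two sides, right-hand side less left-hand side; the structures of reactants and products were optimised once, in the gas phase, and both media use them; lower means more negative or less positive, and a lower member is named only where the two differ by more than 1.0 kcal/mol.

For the reaction energy in the gas phase the calculation returns -27.6 kcal/mol for the methoxymethyl member and -24.2 kcal/mol for the ethyl member; the two differ by 3.4 kcal/mol, with the methoxymethyl member the lower.

In a conductor-like polarizable continuum model of toluene, -27.6 kcal/mol is computed as the reaction energy of the methoxymethyl member, -24.5 kcal/mol as that of the ethyl member; the two differ by 3.1 kcal/mol, with the methoxymethyl member the lower.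

Subtracting the methoxymethyl member's reaction energy from the ethyl member's gives the energy of a formal exchange: the ethyl member's reaction forwards, the methoxymethyl member's backwards.

The shifts from the gas phase to the conductor-like model of toluene are 0.0 kcal/mol (the methoxymethyl member) and -0.3 kcal/mol (the ethyl member): the difference goes from +3.4 kcal/mol to +3.1 kcal/mol, a change of 0.3 kcal/mol.

For 837 counted pairs from 758 reactions of the class, the median shift of a reaction energy is 0.5 kcal/mol in size, the median change of a difference 0.3 kcal/mol; eight in ten differences change by 0.7 kcal/mol or less; 574 pairs can be ranked in the gas phase, and in the conductor-like model of toluene the ranking is unchanged in 541, reversed in none and lost, as too close, in 33; this pair is one of the pairs counted for the class.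

For one more pair from the class, take the difference in the conductor-like model of toluene to be its value in the gas phase: within 0.7 kcal/mol of that value eight times out of ten; the lower member stays the lower in 541 of 574 pairs that can be ranked; for a single reaction energy the median shift is 0.5 kcal/mol: above a difference's 0.3 kcal/mol, yet under twice that; the 0.7 kcal/mol reflects how the differences scatter, not how accurate the continuum model is.

For this pair the rule is off by 0.3 kcal/mol, a miss within the 0.7 kcal/mol that covers eight pairs in ten; in the gas phase as in the conductor-like model of toluene, the lower reaction energy belongs to the methoxymethyl member.

How often such an estimate holds was counted on some computed cases of the class; for further cases it may hold less often.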